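Read as drawn, the case is `CC[N:3]=[N+:5]=[N-:9].Clc1ccc([C:1]#[CH:8])cc1>>CC[n:3]1[n:5][n:9][c:1](-c2ccc(Cl)cc2)[cH:8]1`: the azide `CC[N:3]=[N+:5]=[N-:9]` meets the terminal alkyne `[CH:8]#[C:1]c1ccc(Cl)cc1`. The ethyl group sits on N3, the 4-chlorophenyl ring sits on C1, and C8 carries a hydrogen. Two bonds form, N3-C8 and N9-C1. The product `CC[n:3]1[cH:8][c:1](-c2ccc(Cl)cc2)[n:9][n:5]1` has a new five-membered ring that bears the ethyl group and the 4-chlorophenyl ring. The second member keeps the azide and replaces the alkyne by `[CH:8]#[C:1]c1ncco1`, with an oxazol-2-yl ring on C1, and it gives `CC[n:3]1[cH:8][c:1](-c2ncco2)[n:9][n:5]1`. The one change therefore stands directly on an atom that gains a bond. The oxazol-2-yl ring is bound to C1 through the carbon between its ring nitrogen and its ring oxygen.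

The forecaster reasoned that this carbon would make the ring a stronger acceptor toward the alkyne than the chlorinated benzene ring. Such an acceptor should lower the empty pi orbital of the alkyne and should tighten its interaction with the filled orbital of the azide. The forecaster expected the oxazol-2-yl alkyne to have the lower barrier and guessed the size of the gap as well.

The setting, unless another is named: electronic energy, ωB97M-V/def2-TZVP//B3LYP-D3(BJ)/def2-SVP, the gas phase, with a barrier measured from the separated molecules. On the order of the two barriers, the blind forecast that the oxazol-2-yl member would have the lower barrier holds: the barrier in electronic energy above the separated molecules at ωB97M-V/def2-TZVP//B3LYP-D3(BJ)/def2-SVP in the gas phase for the 4-chlorophenyl member, 19.9 kcal/mol, is higher than that for the oxazol-2-yl member, 18.2 kcal/mol. The blind forecast of 2.0 kcal/mol for the gap by which the oxazol-2-yl member would lie below the other, both barriers taken in electronic energy above the separated molecules at ωB97M-V/def2-TZVP//B3LYP-D3(BJ)/def2-SVP in the gas phase, came out 0.3 kcal/mol too large, which counts as a hit. The barrier in electronic energy above the separated molecules at ωB97M-V/def2-TZVP//B3LYP-D3(BJ)/def2-SVP in the gas phase of the 4-chlorophenyl member lies 1.7 kcal/mol above that of the oxazol-2-yl member.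

What do the two transition states look like? The charges are IAO charges and the bond orders are of Wiberg's kind, in the IAO basis, at B3LYP-D3(BJ)/def2-SVP. The transition state is early in both members. The two members are about the same in the N3-C8 distance, the N9-C1 distance and the charge on N3, all at the transition state. The bond that reaches the changed atom and its partner can be read member by member. In the oxazol-2-yl member, N9-C1 at the transition state of the oxazol-2-yl member, 2.31 Å, is longer than N3-C8, 2.11 Å. For the other alkyne, N3-C8 at the transition state of the 4-chlorophenyl member, 2.14 Å, is shorter than N9-C1, 2.28 Å, and at the transition state of the 4-chlorophenyl member, N3-C8 and N9-C1 are about equally far along.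

The charges on the reacting atoms come next, beginning with the atom that carries the change: the charge on C1 at the transition state of the 4-chlorophenyl member, -0.06 e, is more positive than that at the transition state of the oxazol-2-yl member, -0.09 e. At the other end of the alkyne, the charge on C8 at the transition state of the 4-chlorophenyl member, -0.20 e, is more negative than that at the transition state of the oxazol-2-yl member, -0.16 e, and on the azide side, the charge on N9 at the transition state of the oxazol-2-yl member, -0.14 e, is more positive than that at the transition state of the 4-chlorophenyl member, -0.17 e.

As for where the step ends, the reaction energy in electronic energy between the separate, relaxed molecules of the two sides at ωB97M-V/def2-TZVP//B3LYP-D3(BJ)/def2-SVP in the gas phase for the oxazol-2-yl member, -79.4 kcal/mol, is lower than that for the 4-chlorophenyl member, -76.2 kcal/mol. A second pair of barriers closes the account: the barrier in electronic energy above the separated molecules at B3LYP-D3(BJ)/def2-SVP in the gas phase for the 4-chlorophenyl member, 14.5 kcal/mol, is higher than that for the oxazol-2-yl member, 13.2 kcal/mol.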